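`C[B:6](C)[CH2:1]/[CH:2]=[CH:5]/Cl`

B6-C5 forms and B6-C1 breaks in the reaction `C[B:6](C)[CH2:1]/[CH:2]=[CH:5]/Cl>>C[B:6](C)[C@H:5](Cl)[CH:2]=[CH2:1]`. The step drawn here, read from left to right, is a 1,3-borotropic shift of an allylboron compound.

The reactant, `C[B:6](C)[CH2:1]/[CH:2]=[CH:5]/Cl`, is one neutral molecule built around a three-coordinate boron atom, B6. Three carbon groups sit on that boron: two methyl groups and a chain of three carbons, C1, C2 and C5. C1 is a methylene carbon, bonded to B6 and to C2. C2 bears one hydrogen and is joined to C5 by a double bond. C5, the far end of the chain, bears one hydrogen and the chlorine atom. As drawn, the chlorine atom and C1 stand trans across that double bond. The reactant has no stereocentre, and none of its atoms carries a formal charge.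

In this one step, B6 exchanges its bond to one end of the chain for a bond to the other end. The new bond B6-C5 forms and B6-C1 breaks. In the same step, C1-C2 rises to a double bond and C2-C5 drops to a single bond. The two methyl groups remain on boron, the chlorine atom remains on C5, and each hydrogen remains on its carbon, so reactant and product are isomers.

In the product, `[CH2:1]=[CH:2][C@@H:5](Cl)[B:6](C)C`, boron is bonded to C5, which now bears boron, chlorine, hydrogen and C2 and is a stereocentre, drawn as a single configuration. C1 is now a terminal methylene end, double-bonded to C2.

In this class one molecule passes through the saddle point; level, geometries and harmonic frequencies: B3LYP-D3(BJ)/def2-SVP; an ideal gas, 298.15 K, 1 atm; barriers count from the reactant at its lowest located minimum. From electronic to Gibbs free energy a barrier adds three changes: zero-point energy, thermal enthalpy, and entropy times minus the temperature. A correction of +3.4 kcal/mol leads from 16.6 kcal/mol in electronic energy to 20.0 kcal/mol in free energy. By itself the entropy term is +3.3 kcal/mol: on one molecule's way to the saddle point, translation and nearly all rotation stay as they were. In the 131 reactions counted for this class the median correction is +2.8 kcal/mol, four in five from +1.4 kcal/mol to +4.1 kcal/mol; here it lies inside that range. Adding 2.8 kcal/mol to the electronic barrier of each of these reactions gave the one in free energy to within 1.4 kcal/mol in at least four cases in five: the margin to keep. Here: 19.4 kcal/mol by the sum, 20.0 kcal/mol by the calculation: 0.6 kcal/mol apart, inside the margin.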